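`COC[C:2]1=[CH:8][C@H:11]2[CH2:7][CH2:5][C@@H:6]1[C:10](C#N)=[C:1]2C#N>>COC[c:2]1[cH:8][cH:11][c:1](C#N)[c:10](C#N)[cH:6]1.[CH2:7]=[CH2:5]`

`CC(=O)N(C)[C:2]1=[CH:8][C@@H:11]2[CH2:7][CH2:5][C@H:6]1[C:10](C#N)=[C:1]2C#N>>CC(=O)N(C)[c:2]1[cH:8][cH:11][c:1](C#N)[c:10](C#N)[cH:6]1.[CH2:7]=[CH2:5]`

One class holds both reactions shown: taken from left to right as drawn, either one is a retro-Diels-Alder loss of an alkene from a bicyclooctadiene to an arene.

The methoxymethyl member and the acetyl(methyl)amino member share one skeleton on the left-hand side: a single bicyclic molecule whose bridgehead carbons C6 and C11 are linked by three bridges, the alkene bridge C8-C2, the alkene bridge C10-C1 with a cyano group on each of its carbons, and the saturated bridge C7-C5. The right-hand side of each reaction holds two molecules: an arene whose six-membered ring runs through C2, C8, C11, C1, C10 and C6, and ethene, made of C5 and C7. Two bonds are gone on the right: C11-C7 and C6-C5. C5-C7, single on the left, rises to a double bond in ethene. C11-C8, C11-C1, C2-C6 and C6-C10, single on the left, gain double-bond character in the arene ring, and C8-C2 and C10-C1, drawn double on the left, become ring bonds of that arene.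

The one group that is changed stands on C2: a methoxymethyl group, bound through its methylene carbon, in the methoxymethyl member, and an acetyl(methyl)amino group, bound through its nitrogen, in the acetyl(methyl)amino member. On the left-hand side C2 is an alkene carbon bonded to the bridgehead C6, which places the group next to the atom where C6-C5 breaks. On the right-hand side the group stands on the arene ring carbon C2, between C6 and C8, and ethene carries no part of it.

Two reaction energies within 1.0 kcal/mol of each other are too close to call; otherwise the more negative one is named as the lower; the four numbers rest on the structures optimised in the gas phase; neither the kind of energy nor the level changes: each number is an electronic reaction energy at B3LYP-D3(BJ)/def2-SVP; for both members the reaction energy is taken between the separate, relaxed molecules of the two sides, right-hand side less left-hand side.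

In the gas phase the methoxymethyl member shows a reaction energy of 5.0 kcal/mol, the acetyl(methyl)amino member one of 6.3 kcal/mol, so that the methoxymethyl member lies 1.3 kcal/mol lower.

The methoxymethyl member has a reaction energy of 4.3 kcal/mol in a conductor-like polarizable continuum model of toluene, the acetyl(methyl)amino member one of 5.1 kcal/mol, 0.8 kcal/mol from each other: no lower member is named.

Run the acetyl(methyl)amino member's reaction forwards and the methoxymethyl member's backwards, on paper: the energy of that exchange is the acetyl(methyl)amino member's reaction energy less the methoxymethyl member's.

As the medium changes, the methoxymethyl member's reaction energy shifts by -0.7 kcal/mol, the acetyl(methyl)amino member's by -1.2 kcal/mol; with its sign, the difference is +1.3 kcal/mol before and +0.8 kcal/mol after the change, 0.5 kcal/mol apart.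

For this class the count runs over 74 pairs, which draw on 79 reactions: one reaction energy shifts by 0.7 kcal/mol and a pair's difference by 0.1 kcal/mol (median sizes); in eight pairs out of ten the difference changes by 0.4 kcal/mol at most; a lower member is named in the gas phase in 34 pairs; in the conductor-like model of toluene that member stays lower in 33, gives way in none, and the call is too close in 1; the pairs counted for the class include this pair.

Given a further pair from this class, no correction is applied: the difference in the gas phase is taken over in the conductor-like model of toluene, and eight times out of ten that misses by 0.4 kcal/mol or less; the ranking is kept in 33 of 34 ranked pairs; a difference changes by 0.1 kcal/mol in the median, a reaction energy on its own shifts by 0.7 kcal/mol: at least twice as much; whether the continuum model is right in itself, these counts do not say.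

The rule, applied to this pair, misses by 0.5 kcal/mol, outside the 0.4 kcal/mol allowed; and a ranking is possible in the gas phase (the methoxymethyl member lower) but not in the conductor-like model of toluene.

How often such an estimate holds was counted on some computed cases of the class; for further cases it may hold less often.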